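`C[C:7]#[N+:5][CH2-:6].C/[CH:4]=[N:3]/C>>C[C:7]1=[N:5][CH2:6][N:3](C)[C@H:4]1C`

`[CH:7]#[N+:5][CH2-:6].C/[CH:4]=[N:3]/C>>C[C@H:4]1[CH:7]=[N:5][CH2:6][N:3]1C`

The pair shown is made of two reactions of a single class: from left to right as drawn, a 1,3-dipolar cycloaddition of a nitrile ylide to an imine each time.

The methyl member and the hydrogen member share the imine on the left-hand side, with its double bond between C4 and N3; beside it in each stands a nitrile ylide, with the chain C7, N5, C6. On the right-hand side of each stands one molecule, a five-membered ring of C7, N5, C6, N3 and C4. The right-hand side has two bonds that the left-hand side has not: C7-C4 forms, and C6-N3 forms. No drawn bond is gone outright: C4-N3 drops to a single bond, and the triple bond at N5 stands as a double bond to C7 in the ring. The formal charges on N5 and C6 are gone on the right-hand side. The changed group sits on C7, an atom of the new bond C7-C4: on both sides, the methyl member carries a methyl group there, the hydrogen member a hydrogen atom.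

The same structures, those optimised in the gas phase, are used in both media; one definition serves both members: right-hand side less left-hand side, taken between the separate, relaxed molecules of the two sides; the level B3LYP-D3(BJ)/def2-SVP and electronic energy are common to the four reaction energies; which member has the lower, that is the more negative, reaction energy is said only for differences above 1.0 kcal/mol. The methyl member's reaction energy in the gas phase amounts to -61.9 kcal/mol, the hydrogen member's to -59.9 kcal/mol: a difference of 2.0 kcal/mol, and the methyl member lies lower. Taken in a conductor-like polarizable continuum model of acetonitrile, the reaction energy is -60.6 kcal/mol in the methyl member's case and -58.1 kcal/mol in the hydrogen member's; the difference comes to 2.5 kcal/mol, and the lower value belongs to the methyl member. The difference, the hydrogen member's reaction energy less the methyl member's, is what a formal exchange would cost or give: the hydrogen member's reaction forwards together with the methyl member's backwards. The shifts from the gas phase to the conductor-like model of acetonitrile are +1.3 kcal/mol (the methyl member) and +1.8 kcal/mol (the hydrogen member); the difference between the two changes by 0.5 kcal/mol, from +2.0 kcal/mol to +2.5 kcal/mol. For 41 pairs from 41 reactions of the class, a pair's difference changes by a median of 0.4 kcal/mol, against 1.6 kcal/mol for a reaction energy alone, both as sizes; in eight pairs out of ten the change is 0.8 kcal/mol or less; ranking is possible in the gas phase for 35 pairs: in the conductor-like model of acetonitrile the ranking comes out the same in 35, opposite in none, too close to call in none; that count includes this pair. On a further pair from this class, the difference in the conductor-like model of acetonitrile can be put equal to the one in the gas phase, a rule that is off by 0.8 kcal/mol or less eight times out of ten; the ranking is kept in 35 of 35 ranked pairs; single reaction energies are shifted at least twice as much, 1.6 kcal/mol against 0.4 kcal/mol in the median; what is measured is the change of medium, not the error of the continuum model. In this pair the difference changes by 0.5 kcal/mol, within the rule's 0.8 kcal/mol; in the gas phase as in the conductor-like model of acetonitrile, the lower reaction energy belongs to the methyl member.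

How often such an estimate holds was counted on some computed cases of the class; for further cases it may hold less often.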